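`C[C:8](C)=[C:5]=O.O=[C:9]=[O:6]`

Let us start with the bonds. C8-C9 forms and C5-O6 forms; these are the two new bonds. The partners are `C[C:8](C)=[C:5]=O` and `O=[C:9]=[O:6]`, and what we draw on the right of the board is `C[C:8]1(C)[C:9](=O)[O:6][C:5]1=O`. In the drawn structures C8-C5 drops to a single bond, and C9-O6 drops to a single bond as well. C8 carries the two methyl groups, C5 keeps its own carbonyl oxygen, and C9 keeps its second oxygen as a carbonyl. The product as drawn is a ring of four atoms with a carbonyl group on either side of the ring oxygen.

At the saddle point the reacting atoms C8, C9, O6 and C5 form a ring of four atoms. We found that saddle point, and the minima on both sides of it, at B3LYP-D3(BJ)/def2-SVP in the gas phase. Every other level that we write on the board is a single point on those structures.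

What do we want to know? How high is the climb from the two free molecules to this saddle point? And what number does each of the other levels put on it?

One convention for the board: unless something else is named, an energy here is an electronic energy at B3LYP-D3(BJ)/def2-SVP in the gas phase, and a barrier is counted from the separated molecules.

For the geometry's own level we write down a barrier of 26.5 kcal/mol in electronic energy above the separated molecules at B3LYP-D3(BJ)/def2-SVP in the gas phase. Next to it comes a barrier of 29.4 kcal/mol in electronic energy above the separated molecules at M06-2X/def2-TZVP//B3LYP-D3(BJ)/def2-SVP in the gas phase. The third entry on the board is a barrier of 27.3 kcal/mol in electronic energy above the separated molecules at ωB97M-V/def2-TZVP//B3LYP-D3(BJ)/def2-SVP in the gas phase.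

Now the shifts against the geometry's own level, in the same order. In electronic energy in the gas phase, the change from B3LYP-D3(BJ)/def2-SVP to M06-2X/def2-TZVP//B3LYP-D3(BJ)/def2-SVP raises the barrier, counted from the separated molecules, by 2.9 kcal/mol. In electronic energy in the gas phase, the change from B3LYP-D3(BJ)/def2-SVP to ωB97M-V/def2-TZVP//B3LYP-D3(BJ)/def2-SVP moves the barrier, counted from the separated molecules, by 0.8 kcal/mol, which counts as about the same.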